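`Br[C:9]#[N+:1][O-:3].C[C:8](C)=[CH:6]c1cccnc1`

Five atoms make up the ring in which the bonds change: C9, N1, O3, C6 and C8. A sceptic takes nothing on trust, and the drawing is the one thing that can be checked by eye: `Br[C:9]#[N+:1][O-:3].C[C:8](C)=[CH:6]c1cccnc1>>C[C:8]1(C)[C:9](Br)=[N:1][O:3][C@@H:6]1c1cccnc1`. On the left of the arrow stands a chain of three atoms. C9 bears the bromine, a triple bond joins C9 to N1, and N1 bears O3. N1 carries a formal positive charge and O3 a formal negative one. In the other molecule a double bond joins C8 to C6. C8 bears two methyl groups, and C6 bears one hydrogen and the pyridine ring.

The step drawn here, read from left to right, is a 1,3-dipolar cycloaddition of a nitrile oxide to an alkene.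

Which atoms pair up? The right side of the arrow settles that: C9 is bonded to C8, and O3 is bonded to C6. Two bonds form, C9-C8 and O3-C6. C8-C6 drops to a single bond, and C9-N1 is drawn double on the right. N1 and O3 stay joined, C9 keeps its bromine, and C8 keeps both methyl groups. That much is drawing. Everything further has to come from the calculation, and what its numbers mean must be pinned down ahead of any number: energies are given in electronic energy at B3LYP-D3(BJ)/def2-SVP in the gas phase and a barrier is counted from the complex of the two partners, unless something else is named; the bond orders are of Wiberg's kind, in the IAO basis.

Where on the way does the transition state lie? The transition state is reached at 25% of the stretch of the path in which the bonds change. How far, in bond order, have the two forming bonds come there? The two forming bonds have made 23% of their change in bond order at the transition state, on average: by that measure (under 40% early, over 60% late) it is early; where it lies on the way, in per cent of the stretch, is another measure. How high does that point stand? The calculation gives a barrier of 14.6 kcal/mol above the complex of the two partners, in electronic energy at B3LYP-D3(BJ)/def2-SVP in the gas phase. Beside it stands a barrier of 18.6 kcal/mol above the complex of the two partners, in electronic energy at ωB97M-V/def2-TZVP//B3LYP-D3(BJ)/def2-SVP in the gas phase.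

The path has a single stage. Do C9-C8 and O3-C6 change together, or one after the other? Along the path C9-C8 changes before O3-C6. At which point of the stretch does each reach the middle of its change? C9-C8 reaches half of its change at 40% of the stretch of the path in which the bonds change, and O3-C6 reaches half of its change at 55% of that stretch.

A claim on order still needs distances to back it. How long are C9-C8 and O3-C6 once the transition state lies behind? Once 51% of the stretch of the path in which the bonds change lies behind, the electronic energy at B3LYP-D3(BJ)/def2-SVP in the gas phase has come to 5.8 kcal/mol above the complex of the two partners; C9-C8 measures 1.91 Å (bond order 0.66), O3-C6 measures 2.20 Å (0.43). And the same two bonds further along? Once 98% of that stretch lies behind, the energy has come to -30.4 kcal/mol; C9-C8 measures 1.56 Å (bond order 0.95), O3-C6 measures 1.62 Å (0.82).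

Even so, the path goes on beyond the point at 98% of that stretch: the energy there is still 9.8 kcal/mol above the minimum at the product end of the path. Then comes a reaction energy that comes to -40.2 kcal/mol between the minima at the two ends of the path, in electronic energy at B3LYP-D3(BJ)/def2-SVP in the gas phase. On the same geometries the more reliable ωB97M-V/def2-TZVP gives this step a reaction energy of -50.6 kcal/mol.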